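`CC(=O)[N-:2][N+:4](C)=[CH2:1].C[CH:3]=[CH2:9]>>CC(=O)[N:2]1[N:4](C)[CH2:1][CH2:9][C@H:3]1C`

`CC(=O)[N-:2][N+:4](C)=[CH2:1].N#C[CH:3]=[CH2:9]>>CC(=O)[N:2]1[N:4](C)[CH2:1][CH2:9][C@@H:3]1C#N`

The two reactions drawn here belong to one class: read from left to right, each is a 1,3-dipolar cycloaddition of an azomethine imine to an alkene.

What stays the same in both reactions is the dipole and the way it closes onto the alkene. The dipole is a chain of C1, N4 and N2. C1 is a methylene end, double-bonded to N4, which carries a methyl group and the formal positive charge; N2 carries the formal negative charge and an acetyl group. In the alkene the double bond runs between C3 and C9, and C9 is a terminal methylene. Two new bonds form: C1-C9 and N2-C3. No bond breaks as drawn: C1-N4 drops to a single bond, C9-C3 drops to a single bond, and the formal charges on N2 and N4 are gone. The one change sits on C3. The methyl member's alkene is propene, with a methyl group on C3; the cyano member's is acrylonitrile, with a cyano group on C3. That group stands directly on a reacting atom, the one that gains the bond to N2. Each product is a saturated five-membered ring of two adjacent nitrogens and three carbons. In it, N2 keeps the acetyl group, N4 keeps its methyl group, and C3 holds the methyl or the cyano group.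

The level B3LYP-D3(BJ)/def2-SVP and the gas phase apply to every barrier here; which barrier is the lower is said only for gaps over 1.0 kcal/mol; the geometries come from B3LYP-D3(BJ)/def2-SVP for both kinds of energy, the harmonic frequencies from the same level; the two barriers have the same kind of zero: the separated molecules; 298.15 K and 1 atm, ideal gas, are the conditions of the free energies; from two separated molecules a barrier in free energy also counts the free motion that is lost when the two move as one at the saddle point, which the electronic energy leaves out. The members are compared by their exo transition states, and the endo ones are left out.

For the methyl member the barrier in electronic energy is 5.7 kcal/mol, for the cyano member it is 2.9 kcal/mol; the gap is 2.8 kcal/mol, and the lower barrier is the cyano member's.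

In free energy one finds a barrier of 19.9 kcal/mol for the methyl member and of 16.9 kcal/mol for the cyano member; between the two lies a gap of 3.0 kcal/mol, the cyano member being the lower.

With the change of the kind of energy the methyl member's barrier moves by +14.2 kcal/mol and the cyano member's by +14.0 kcal/mol; the gap, the cyano member's barrier less the methyl member's, goes from -2.8 kcal/mol to -3.0 kcal/mol: a move of 0.2 kcal/mol.

Taking the counted pairs of the class together, 66 pairs of 96 reactions, a single barrier moves by a median of 15.1 kcal/mol, the gap of a pair by a median of 0.5 kcal/mol, signs left aside; eight of ten gaps stay within 1.0 kcal/mol; among the 42 pairs with a called gap in electronic energy the order is the same in free energy for 38, the other way round for none and too close to call for 4; the count takes in this pair too.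

Should a further pair of this class come up, the gap in electronic energy stands for the gap in free energy, give or take 1.0 kcal/mol in eight cases of ten; a barrier by itself moves by 15.1 kcal/mol in the median, at least twice as far as a gap (0.5 kcal/mol); how true the harmonic treatment is lies outside these numbers.

For this pair the gap's move is 0.2 kcal/mol: within the 1.0 kcal/mol that covers eight cases of ten; the order of the two holds, with the cyano member the lower in electronic energy as in free energy.

How often such an estimate holds was counted on some computed cases of the class; for further cases it may hold less often.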